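For the step `c1csc([C:1]#[CH:2])c1.C1CO[BH:4]O1>>c1csc(/[CH:1]=[CH:2]/[B:4]2OCCO2)c1`, what barrier does the calculation give, and how far does that number differ from level to level?

C2-B4 and C1-H4 have to be made, and B4-H4 has to be broken. B4 stands in a five-membered ring with two oxygen atoms and two carbon atoms, and it carries H4 as its one hydrogen. C1 bears the sulfur-containing ring, and C2 is the alkyne end that carries one hydrogen. The new bonds place boron on C2 and the former H4 on C1. C2-C1 is drawn triple on the left and double on the right. Both rings appear unchanged on the two sides of the drawing.

The step drawn here, read from left to right, is a hydroboration of an alkyne by a free monomeric borane, boron and hydrogen adding to one side over four centres.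

The answer needs a geometry. The saddle point and the minima on both sides were optimised at B3LYP-D3(BJ)/def2-SVP, and PBE0-D3(BJ)/def2-SVP and ωB97X-D/def2-TZVP are single points on those structures. The setting, unless another is named: electronic energy, B3LYP-D3(BJ)/def2-SVP, the gas phase, with a barrier measured from the complex of the two partners. What does each single-point level do to the barrier? What barrier stands at each level? And what reaction energy belongs to the path at each?

Start with the shifts, in the order in which the two single points were named. Going from B3LYP-D3(BJ)/def2-SVP to PBE0-D3(BJ)/def2-SVP//B3LYP-D3(BJ)/def2-SVP, in electronic energy in the gas phase, lowers the barrier, counted from the complex of the two partners, by 6.5 kcal/mol. Turning to the second single point, going from B3LYP-D3(BJ)/def2-SVP to ωB97X-D/def2-TZVP//B3LYP-D3(BJ)/def2-SVP, in electronic energy in the gas phase, moves the barrier, counted from the complex of the two partners, by 0.7 kcal/mol: the two values count as about the same.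

The barriers themselves come in the same order, headed by the geometry's own level. One set of structures, the saddle point and the minima on both sides as optimised at B3LYP-D3(BJ)/def2-SVP, gives a barrier in electronic energy above the complex of the two partners in the gas phase of 42.1 kcal/mol at B3LYP-D3(BJ)/def2-SVP, 35.6 kcal/mol at PBE0-D3(BJ)/def2-SVP and 42.8 kcal/mol at ωB97X-D/def2-TZVP.

Now the reaction energies, in that order again. The step comes out with a reaction energy of -46.6 kcal/mol in electronic energy between the minima at the two ends of the path at B3LYP-D3(BJ)/def2-SVP in the gas phase. Next stands a reaction energy of -52.1 kcal/mol in electronic energy between the minima at the two ends of the path at PBE0-D3(BJ)/def2-SVP//B3LYP-D3(BJ)/def2-SVP in the gas phase. The last entry is a reaction energy of -45.8 kcal/mol in electronic energy between the minima at the two ends of the path at ωB97X-D/def2-TZVP//B3LYP-D3(BJ)/def2-SVP in the gas phase.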